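Which bonds change in the step `[CH3:1][OH:4].C/[N:5]=[CH:7]/c1cccnc1>>[CH2:1]=[O:4].C[NH:5][CH2:7]c1cccnc1`, and what barrier does the calculation give for it? The step drawn here, read from left to right, is an uncatalysed transfer of two hydrogens from an alcohol to an imine. On the alcohol side, methanol `[CH3:1][OH:4]` has C1 bearing three hydrogens, H1 among them, and the hydroxyl oxygen O4, which bears H4. On the imine side, `C/[N:5]=[CH:7]/c1cccnc1` has N5 bearing a methyl group and joined by a double bond to C7. C7 bears one hydrogen and a pyridine ring, attached through a ring carbon with one further ring carbon between that point and the ring nitrogen. From C1, H1 passes to C7: C1-H1 breaks and H1-C7 forms. From O4, H4 passes to N5: O4-H4 breaks and H4-N5 forms. C1-O4 rises to a double bond and C7-N5 drops to a single bond. The products are formaldehyde `[CH2:1]=[O:4]` and the secondary amine `C[NH:5][CH2:7]c1cccnc1`, in which N5 now bears the former H4 and C7 is a methylene carbon between N5 and the ring. Geometries from B3LYP-D3(BJ)/def2-SVP; on them electronic energies in the gas phase, barriers from the separated molecules. +10.4 kcal/mol: by so much this step's barrier moves from B3LYP-D3(BJ)/def2-SVP, 21.2 kcal/mol, to ωB97M-V/def2-TZVP, 31.6 kcal/mol. The 92 steps of its class computed alike show +10.8 kcal/mol in the median for that change, eight of ten between +10.2 kcal/mol and +11.9 kcal/mol: this step lies inside that span. Take the barrier at B3LYP-D3(BJ)/def2-SVP of a next step computed alike and add the median of its class; the barrier at ωB97M-V/def2-TZVP should lie within 1.1 kcal/mol of that: eight of ten or more of the counted steps lay inside. Left as it stands, this step's 21.2 kcal/mol at B3LYP-D3(BJ)/def2-SVP lies 10.4 kcal/mol from its barrier at ωB97M-V/def2-TZVP; once the median is added the distance is 0.4 kcal/mol (the sum: 32.0 kcal/mol): within the allowance. This step is one of the 92 steps counted.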